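What did the forecaster have in front of it? Only the drawn structures, the list of changing bonds, and the method to be used. It had no geometry of the saddle point, no bond order and no energy.

What do the structures say by themselves? The reactant is `C[N:8](C)[C@H:4](O)[CH2:2][C:6](=O)O`. C4 carries the hydroxyl group and the dimethylamino nitrogen N8, C2 is the methylene group next to it, and C6 is the carbon of the carboxyl group. The products are `O[CH:4]=[CH2:2]` and `C[N:8](C)[C:6](=O)O`. Between these pictures N8-C6 forms, C2-C6 breaks and C4-N8 breaks. The bond C4-C2 rises to a double bond. The four reacting atoms N8, C4, C2 and C6 make up a ring of four atoms at the transition state.

How did the forecaster reason toward the barrier? It reasoned that a four-centre arrangement would give poor orbital overlap and would demand that two sigma bonds break. The forecaster thought that the hydroxyl group on C4 should help by donating toward the developing double bond. It reasoned that the carboxyl group should make C6 open to attack by the nitrogen lone pair. The forecaster expected these aids to bring the barrier below that of an unassisted migration, though it should stay above that of six-centre processes.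

How did it picture the two breaking bonds? The forecaster expected both to be stretched at the transition state. It reasoned that C2-C6 should be the more stretched of the two, since it judged the carboxyl carbon to be the better acceptor. The forecaster thought that C4-N8 would be the less stretched, since it assumed the amine to be still partly attached.

Where did it place the transition state? The forecaster judged bond making and bond breaking to be balanced, so it expected a central transition state.

The RGD1 data set gives the saddle point and the energies: electronic energies at B3LYP-D3/TZVP in the gas phase, each side as the set optimised it, each molecule on its own. Ours, on the set's geometries, are the bond orders (Wiberg, IAO basis) and the IAO charges, at B3LYP-D3(BJ)/def2-SVP. The set assigned the saddle point to this reaction with a trained classifier, and it reports no path followed from it at a DFT level.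

How long is the carbon-carbon bond to the carboxyl group at the saddle point? The optimised structure has a C2-C6 distance of 1.74 Å at the transition state. On this length, the forecast of 2.15 Å for C2-C6 was 0.41 Å too long.

And the bond from C4 to the nitrogen? The same geometry shows a C4-N8 distance of 2.36 Å. The forecast of 1.95 Å for C4-N8 was 0.41 Å too short.

What of the new bond? The nitrogen stands beside the carboxyl carbon with an N8-C6 distance of 1.53 Å.

What do the bond orders add? For the two breaking bonds, the bond order of C2-C6 at the transition state, 0.65, is larger than that of C4-N8, 0.20. The new bond has a bond order of 0.84 for N8-C6 at the transition state, and the bond between the two enol carbons has a bond order of 1.20 for C4-C2.

How high is the barrier? The calculation finds a barrier above the reactant that comes to 54.8 kcal/mol. For the height, the blind forecast of 48.0 kcal/mol for the barrier was 6.8 kcal/mol too low.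

What do the two sides differ by? The step has an 11.4 kcal/mol reaction energy. The way back has a reverse barrier above the separate products that comes to 43.4 kcal/mol.

How far has each bond come at the saddle point? In shares of the change: C4-N8 has made 80% of its change in bond order at the transition state, and N8-C6 has made 71% of its change in bond order. For the third bond, C2-C6 has made 33% of its change in bond order. On average the three forming and breaking bonds stand at 61% of their change in bond order. Regarding where the saddle point lies, the blind forecast that the transition state would be central does not hold: the saddle point is late.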